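`COc1ccccc1C[C:4]#[CH:9].C[S:3][OH:5]`

Student: When a sulfenic acid meets a terminal alkyne, what happens, bond by bond?

Tutor: Start with the bonds that have to be made and broken: C4-H5 and C9-S3 have to form, and O5-H5 has to break. The reaction as drawn, with those labels on the atoms, is `COc1ccccc1C[C:4]#[CH:9].C[S:3][OH:5]>>COc1ccccc1C/[CH:4]=[CH:9]/[S@@:3](C)=[O:5]`. Read the left side atom by atom. One molecule has a benzene ring with a methoxy group and, on the neighbouring ring carbon, a methylene group, and that methylene group is joined to C4. C4 is triple-bonded to C9, and C9 carries the terminal hydrogen. In the other molecule, S3 carries a methyl group and O5, and O5 carries H5. Now the right side: there is a single molecule. The former H5 sits on C4, S3 sits on C9, C4 and C9 share a double bond, and S3 keeps its methyl group and holds O5 by a double bond. So H5 passes from O5 to C4, and C9 takes S3 as a new neighbour.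

As drawn, from left to right, this step is a syn addition of a sulfenic acid to an alkyne over five centres, giving the vinyl sulfoxide.

Two conventions come next. For the energies, the level is B3LYP-D3(BJ)/def2-SVP in the gas phase, the energies are given in electronic energy and a barrier is counted from the complex of the two partners, unless something else is named. For the bonds, bond orders are Wiberg bond orders in the IAO basis and charges are IAO charges. Along the path the bonds change in one stage.

Now follow the three bonds along the path. Keep your eye on C4-H5, C9-S3 and O5-H5: at 1% of the stretch of the path in which the bonds change, the electronic energy at B3LYP-D3(BJ)/def2-SVP in the gas phase is 8.7 kcal/mol above the complex of the two partners, with C4-H5 at 1.99 Å (bond order 0.05), C9-S3 at 2.75 Å (0.08), O5-H5 at 0.99 Å (0.79).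

Where on the path does the transition state lie? The transition state lies at 42% of the stretch of the path in which the bonds change. How high does it stand? The calculation gives a barrier of 20.5 kcal/mol above the complex of the two partners, in electronic energy at B3LYP-D3(BJ)/def2-SVP in the gas phase. Beside it stands a barrier of 23.8 kcal/mol above the complex of the two partners, in electronic energy at ωB97M-V/def2-TZVP//B3LYP-D3(BJ)/def2-SVP in the gas phase.

How far have the three bonds come at the transition state, in bond order? The three forming and breaking bonds have made 41% of their change in bond order at the transition state, on average: by that measure (under 40% early, over 60% late) it is central; where it lies on the way, in per cent of the stretch, is another measure. Do O5-H5 and C4-H5, the two bonds to H5, change together or one after the other? Along the path O5-H5 and C4-H5 change together. O5-H5 and C4-H5 are about equally far along at the transition state. By what point of the stretch has each of the three bonds made half of its change? C4-H5 has made half of its change by 44% of the stretch of the path in which the bonds change; C9-S3 has made half of its change by 44% of that stretch; O5-H5 has made half of its change by 44% of that stretch.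

Now look again at C4-H5, C9-S3 and O5-H5: at 99% of the stretch of the path in which the bonds change, the electronic energy at B3LYP-D3(BJ)/def2-SVP in the gas phase is 6.8 kcal/mol below the complex of the two partners, with C4-H5 at 1.10 Å (bond order 0.85), C9-S3 at 1.87 Å (0.84), O5-H5 at 1.90 Å (0.05).

At 99% of that stretch the path is not yet at its end: the energy there lies 7.8 kcal/mol above the minimum at the product end of the path. The step has a reaction energy of -14.6 kcal/mol between the minima at the two ends of the path, in electronic energy at B3LYP-D3(BJ)/def2-SVP in the gas phase. Oxidised sulfur needs a larger basis than def2-SVP. With the geometries unchanged, a better level, ωB97M-V/def2-TZVP, gives this step a reaction energy of -22.4 kcal/mol.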